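`O=c1o[cH:2][cH:7][cH:8][cH:5]1.Cc1ccc([CH:6]=[CH2:9])cc1>>Cc1ccc([C@H:6]2[C@@H:5]3C(=O)O[C@@H:2]([CH:7]=[CH:8]3)[CH2:9]2)cc1`

`O=c1o[cH:2][cH:7][cH:8][cH:5]1.CNC(=O)[CH:6]=[CH2:9]>>CNC(=O)[C@H:6]1[C@@H:5]2C(=O)O[C@@H:2]([CH:7]=[CH:8]2)[CH2:9]1`

As drawn, from left to right, either reaction is a Diels-Alder reaction of a 2-pyrone with an alkene.

The 4-methylphenyl member and the methylcarbamoyl member differ at a single position, the group on C6 of the alkene. In the 4-methylphenyl member, C6 carries a benzene ring with a methyl group opposite the point of attachment; in the methylcarbamoyl member, it carries an amide carbonyl carbon whose nitrogen bears one methyl group and one hydrogen. The other reactant is the same in both: a pyrone, a six-membered ring of five carbons and one oxygen, with a carbonyl group next to the ring oxygen. Round the ring from that oxygen stand C2, C7, C8 and C5, the four carbons of the diene, and C5 closes the ring through the carbonyl carbon. The alkene joins C6 to C9, a methylene end. In both reactions, two bonds form, C5-C6 and C2-C9, and no bond breaks as drawn. C5-C8, C7-C2 and C6-C9 each drops to a single bond, and C8-C7 rises to a double bond. The varied group therefore stands directly on a reacting atom, C6, which gains the bond to C5. Each product is a bicyclic lactone with bridgeheads C2 and C5, joined by three bridges: C7 and C8, now a double bond; the carbonyl carbon and the ring oxygen; and C6 and C9, with the varied group on C6.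

All barriers here come from one level, B3LYP-D3(BJ)/def2-SVP, in the gas phase; one set of geometries, from B3LYP-D3(BJ)/def2-SVP, serves both kinds of energy, and the harmonic frequencies come from there too; gaps of 1.0 kcal/mol or less are left uncalled; a barrier means, for both members, the height above the separated molecules; a free energy here means 298.15 K and an ideal gas at 1 atm for every molecule; two freely moving molecules have become one body at the saddle point, which trades translation and rotation for vibration, and the free energy counts this trade where the electronic energy does not. In electronic energy one finds a barrier of 13.3 kcal/mol for the 4-methylphenyl member and of 11.1 kcal/mol for the methylcarbamoyl member; between the two lies a gap of 2.2 kcal/mol, the methylcarbamoyl member being the lower. In free energy, the 4-methylphenyl member has a barrier of 28.2 kcal/mol and the methylcarbamoyl member one of 26.2 kcal/mol; the gap is 2.0 kcal/mol, and the lower barrier is the methylcarbamoyl member's. With the change of the kind of energy the 4-methylphenyl member's barrier moves by +14.9 kcal/mol and the methylcarbamoyl member's by +15.1 kcal/mol; with its sign, as the methylcarbamoyl member's barrier less the 4-methylphenyl member's, the gap reads -2.2 kcal/mol and then -2.0 kcal/mol: a move of 0.2 kcal/mol. With 183 pairs of 132 reactions of this class counted, a barrier's move has a median size of 15.0 kcal/mol, a gap's move one of 0.4 kcal/mol, and eight of ten gaps move by no more than 0.7 kcal/mol; the order that is called in electronic energy, in 132 pairs, stands in free energy in 119, is turned round in 1 and is too close to call in 12; this pair is among those counted. For a further pair of this class, the gap in free energy is usually found within 0.7 kcal/mol of the gap in electronic energy; against a gap's 0.4 kcal/mol, a barrier's own median move is 15.0 kcal/mol: twice as much or more; none of these numbers says how accurate the harmonic treatment is. Here the gap moves by 0.2 kcal/mol, which is within the allowance of 0.7 kcal/mol; the pair's order holds: the methylcarbamoyl member has the lower barrier in electronic energy and in free energy.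

How often such an estimate holds was counted on some computed cases of the class; for further cases it may hold less often.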